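The bonds to be made and broken, named by their atom labels, are those of `C1CC[CH:9]=[N+:2]([O-:1])C1.C[N:5]=[CH2:7]>>C[N:5]1[C@@H:9]2CCCC[N:2]2[O:1][CH2:7]1`. The step drawn here, read from left to right, is a 1,3-dipolar cycloaddition of a nitrone to an imine.

Two molecules stand on the left. The nitrone is a six-membered ring of N2, C9 and four methylene carbons. C9 carries one hydrogen and a double bond to N2, which bears a formal positive charge; O1, bound to N2 alone, bears a formal negative charge. The imine has a methyl group on N5 and a double bond from N5 to C7, a methylene carbon. One neutral bicyclic molecule stands on the right. C9-N5 is a new bond, and O1-C7 is a new bond. C9-N2 drops to a single bond, and N5-C7 drops to a single bond. No pair of bonded atoms comes apart. The new five-membered ring runs through O1, N2, C9, N5 and C7, and it shares N2 and C9 with the six-membered ring of the nitrone. The formal charges on N2 and O1 are gone. C9 now carries N2, N5, a ring carbon and its hydrogen, and it is drawn as a stereocentre of defined configuration. N5 carries its methyl group, C9 and C7, and C7 is a methylene carbon between N5 and O1.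

Both levels are run on one set of geometries, from B3LYP-D3(BJ)/def2-SVP; the comparison is of electronic energies in the gas phase; by reaction energy is meant the difference between the separate, relaxed molecules of the two sides. From B3LYP-D3(BJ)/def2-SVP to B3LYP-D3(BJ)/def2-TZVP this step's reaction energy goes from -22.2 kcal/mol to -14.4 kcal/mol; the shift is +7.8 kcal/mol. In this class, with 73 steps counted, the median shift is +7.7 kcal/mol and eight of ten fall between +6.9 kcal/mol and +9.6 kcal/mol; this step, one of those counted, lies inside that span. On a further step of the class, the reaction energy at B3LYP-D3(BJ)/def2-TZVP is estimated as the one at B3LYP-D3(BJ)/def2-SVP plus 7.7 kcal/mol, allowing 1.9 kcal/mol, as far as that span reaches from the median; the margin is on the shift between the two levels alone, not on how accurate either level is. Worked on this step, -22.2 kcal/mol plus 7.7 kcal/mol makes -14.5 kcal/mol; at B3LYP-D3(BJ)/def2-TZVP the calculation gives -14.4 kcal/mol, 0.1 kcal/mol away, inside the margin. B3LYP-D3(BJ)/def2-TZVP puts this step's reaction energy too high: on the same geometries ωB97M-V/def2-TZVP gives -25.4 kcal/mol.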